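Exam question: for the step `C[N:4]=[N+:7]=[N-:3].CN(c1ccccc1)[C:9]#[N:8]>>CN(c1ccccc1)[c:9]1[n:4](C)[n:7][n:3][n:8]1`, which bonds change, where does the transition state lie, and how high is the barrier?

Two bonds have to be made, N4-C9 and N3-N8, and as drawn none has to be broken. N4 is the azide nitrogen that carries the methyl group, and C9 is the carbon of the cyano group. N3 is the other end of the azide chain, the atom with the formal negative charge, and N8 is the nitrogen of the cyano group. N7 stands in the middle of the chain with the formal positive charge and gains no new partner. The chain N4, N7, N3 stays connected, and C9 and N8 stay bonded to each other. C9 also carries a nitrogen with a methyl group and a phenyl ring, and this nitrogen keeps its place on C9 in the product.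

As drawn, from left to right, this step is a 1,3-dipolar cycloaddition of an organic azide to a cyano group.

The drawn product `CN(c1ccccc1)[c:9]1[n:8][n:3][n:7][n:4]1C` holds a five-membered ring. Going round it, the atoms are C9, N4, N7, N3 and N8. The methyl group stays on N4, and the formal charges of the azide are gone from the drawing.

Two conventions apply to everything that now comes from the calculation. Unless something else is named, an energy here is an electronic energy at B3LYP-D3(BJ)/def2-SVP in the gas phase and a barrier is counted from the complex of the two partners. The charges are IAO charges and the bond orders are of Wiberg's kind, in the IAO basis.

The atoms to look at along the path are the pairs N4 with C9 and N3 with N8. In the calculation, at 24% of the stretch of the path in which the bonds change, the electronic energy at B3LYP-D3(BJ)/def2-SVP in the gas phase is 24.2 kcal/mol above the complex of the two partners, with N4-C9 at 2.16 Å (bond order 0.19), N3-N8 at 2.25 Å (0.17).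

The next place to fix on the path is its saddle point, with N4, N7, N3, N8 and C9 as the atoms in play. Where does the transition state lie? The transition state comes at 41% of the stretch of the path in which the bonds change.

How high does the energy stand at that point? The calculation gives a 27.6 kcal/mol barrier at B3LYP-D3(BJ)/def2-SVP in the gas phase, in electronic energy, above the complex of the two partners. Beside it stands a 31.4 kcal/mol barrier at ωB97M-V/def2-TZVP//B3LYP-D3(BJ)/def2-SVP in the gas phase, in electronic energy, above the complex of the two partners.

How far have the two forming bonds come at the transition state? At the transition state the two forming bonds stand, on average, at 30% of their change in bond order; under 40% counts as early and over 60% as late, so it is early; the per cent of the stretch measures something else, the place on the way. The path has a single stage.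

Then look again at the pairs N4 with C9 and N3 with N8. On the computed path, at 48% of the stretch of the path in which the bonds change, the electronic energy at B3LYP-D3(BJ)/def2-SVP in the gas phase is 26.8 kcal/mol above the complex of the two partners, with N4-C9 at 1.89 Å (bond order 0.47), N3-N8 at 2.00 Å (0.47).

The point at 48% of that stretch is not the path's end: its energy stands 54.3 kcal/mol above the minimum at the product end of the path. The step as a whole comes to a -27.5 kcal/mol reaction energy at B3LYP-D3(BJ)/def2-SVP in the gas phase, in electronic energy, between the minima at the two ends of the path.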